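`C[Si](C)(C)[C:2]1=[CH:3][C@@H:6](C)[O:4]1>>C[Si](C)(C)[C:2](/[CH:3]=[CH:6]/C)=[O:4]`

`CN(C)C(=O)[C:2]1=[CH:3][C@@H:6](C)[O:4]1>>CN(C)C(=O)[C:2](/[CH:3]=[CH:6]/C)=[O:4]`

The pair shown is made of two reactions of a single class: from left to right as drawn, a four-electron ring opening of a 2H-oxete each time.

One group is swapped between the two structures: the trimethylsilyl member has silicon bonded to C2, and the dimethylcarbamoyl member has the carbonyl carbon of a dimethylamide group in that place. On the left-hand side of each reaction stands a four-membered ring of C2, C3, C6 and O4, with a double bond between C2 and C3 and with a methyl group and a hydrogen on the stereocentre C6. On the right-hand side stands an open chain with a trans alkene at one end and a carbonyl at the other. Both members change in the same way. O4-C6 breaks. O4-C2 rises to a double bond, which is the new carbonyl. C3-C6 rises to a double bond, which is the new alkene. C2-C3 drops to a single bond. The swapped group sits directly on C2, an atom whose bonds change, on both sides of the arrow. On the right-hand side, the trimethylsilyl member has silicon on the new carbonyl carbon, and the dimethylcarbamoyl member has two carbonyl groups side by side.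

For both members the reaction energy is taken between the reactant and the product, each at its lowest located minimum, right-hand side less left-hand side; structures are not part of the comparison: reactants and products are the gas-phase ones in both media; the reaction energies compared are electronic ones, from the single level B3LYP-D3(BJ)/def2-SVP; which member has the lower, that is the more negative, reaction energy is said only for differences above 1.0 kcal/mol.

In the gas phase the reaction energy of the trimethylsilyl member is -22.8 kcal/mol and that of the dimethylcarbamoyl member -27.5 kcal/mol; the difference comes to 4.7 kcal/mol, and the lower value belongs to the dimethylcarbamoyl member.

Taken in a conductor-like polarizable continuum model of acetonitrile, the reaction energy is -24.1 kcal/mol in the trimethylsilyl member's case and -27.7 kcal/mol in the dimethylcarbamoyl member's; the dimethylcarbamoyl member's reaction energy is the lower of the two, by 3.6 kcal/mol.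

Subtracting the trimethylsilyl member's reaction energy from the dimethylcarbamoyl member's gives the energy of a formal exchange: the dimethylcarbamoyl member's reaction forwards, the trimethylsilyl member's backwards.

On going from the gas phase to the conductor-like model of acetonitrile the reaction energy of the trimethylsilyl member shifts by -1.3 kcal/mol, the one of the dimethylcarbamoyl member by -0.2 kcal/mol; that takes the difference from -4.7 kcal/mol to -3.6 kcal/mol: a change of 1.1 kcal/mol.

For 368 pairs from 264 reactions of the class, the median shift of a reaction energy is 1.0 kcal/mol in size, the median change of a difference 0.6 kcal/mol; eight in ten differences change by 1.1 kcal/mol or less; 303 pairs can be ranked in the gas phase, and in the conductor-like model of acetonitrile the ranking is unchanged in 289, reversed in none and lost, as too close, in 14; this pair is part of that count.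

For a pair of the class that was not counted, take the difference as it stands in the gas phase and use that value in the conductor-like model of acetonitrile: eight pairs out of ten stay within 1.1 kcal/mol; of the 303 ranked pairs the ranking survives in 289; one reaction energy alone shifts by 1.0 kcal/mol in the median, more than the 0.6 kcal/mol of a difference but short of double; what is measured is the change of medium, not the error of the continuum model.

For this pair the rule is off by 1.1 kcal/mol, a miss within the 1.1 kcal/mol that covers eight pairs in ten; and the dimethylcarbamoyl member keeps the lower reaction energy from the gas phase to the conductor-like model of acetonitrile.

How often such an estimate holds was counted on some computed cases of the class; for further cases it may hold less often.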